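`CO[C:7]1=[C:8](C=O)[C@H:9]2CC[C@@H:1]1[C:5]2=[O:3]`

A methoxy group sits on C7 and a formyl group on C8, the two ends of a carbon-carbon double bond next to the bridgehead carbons C1 and C9 of this bicyclic ketone: `CO[C:7]1=[C:8](C=O)[C@H:9]2CC[C@@H:1]1[C:5]2=[O:3]>>CO[C:7]1=[CH:1]CC[CH:9]=[C:8]1C=O.[C-:5]#[O+:3]`. The step drawn here, read from left to right, is a cheletropic loss of carbon monoxide from a cyclic ketone to a diene.

In the ketone, C5 is the carbonyl carbon. It carries O3 through a double bond, and its two other bonds run to C1 and C9, so C5 on its own forms a one-carbon bridge. Each bridgehead bears one hydrogen, and both are drawn as stereocentres. Two further bridges join them: a pair of methylene carbons and the double bond between C7 and C8. C7 is bonded to C1, and C8 is bonded to C9, so the methoxy group stands one bond from C1 and the formyl group one bond from C9. Leaving C5 aside, C1, C7, C8, C9 and the two methylene carbons make up a six-membered ring.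

Two bonds break, C1-C5 and C9-C5, and no new sigma bond forms. C5 leaves with O3 as carbon monoxide, and C5-O3 rises to a triple bond. In the ring, C7-C1 rises to a double bond, C9-C8 rises to a double bond, and C8-C7 drops to a single bond. The methylene carbons and the bonds within the two substituents take no part in these changes. The new ring is a six-membered diene with no bridge, with the methoxy group on C7, the formyl group on C8, and one hydrogen each on C1 and C9, neither of them a stereocentre now.

Barriers from the reactant at its lowest located minimum, in electronic energy, in the gas phase, on geometries optimised at B3LYP-D3(BJ)/def2-SVP. At M06-2X/def2-TZVP this step's barrier is 33.8 kcal/mol, at ωB97M-V/def2-TZVP 36.8 kcal/mol: a move by +3.0 kcal/mol. Eight of ten of the 378 steps of its class computed alike show a move between +2.0 kcal/mol and +2.7 kcal/mol, with a median of +2.4 kcal/mol: this step lies over the upper end of that span. What to allow for on a next step of this class computed alike: 0.4 kcal/mol around the barrier at M06-2X/def2-TZVP with the class's median added, as in eight of ten or more of these steps. For this step the sum did not come within the allowance: 36.2 kcal/mol, 0.6 kcal/mol from its barrier at ωB97M-V/def2-TZVP.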